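What barrier, what lengths of the forming bonds and what kind of transition state belong to the step `[N-:6]=[N+:8]=[O:3].COC[CH:1]=[C:4](C)C>>COC[C@@H:1]1[O:3][N:8]=[N:6][C:4]1(C)C`?

On seeing the structures, the forecaster thought that the short linear chain of nitrogen, nitrogen and oxygen would be a reluctant dipole. As drawn, from left to right, this step is a 1,3-dipolar cycloaddition of nitrous oxide to an alkene. Partner A is `[N-:6]=[N+:8]=[O:3]`, which bears O3, N6 and N8, and partner B is `COC[CH:1]=[C:4](C)C`, which bears C1 and C4. The drawn product has a five-membered ring, in which O3-C1 and N6-C4 are the two new bonds. C1-C4 drops to a single bond, and so does O3-N8. C4 carries two methyl groups, and C1 carries the methoxymethyl group.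

The forecaster reasoned that bending the chain out of line to reach both alkene carbons would cost a great deal before any bonding was gained. It expected that cost to push the barrier up. Donation from the methyl groups should trim the barrier slightly, and the forecaster judged that their presence at C4 would largely cancel that benefit. The two methyl groups should also favour positive character at C4, so the forecaster expected the oxygen-carbon bond to be slightly shorter than the nitrogen-carbon bond at the transition state. The forecaster concluded that a transition state with both bonds still long and the dipole only partly bent would be central.

The calculation locates a saddle point with a single imaginary frequency of 424i cm-1, and along the path the bonds change in one stage. Take the oxygen side of the ring. The new bond there comes out with O3-C1 at 1.43 Å at the product end of the path, while the saddle point has O3-C1 at 2.09 Å at the transition state. The forecast of 2.15 Å for O3-C1 turned out 0.06 Å too long, which counts as a hit. On the nitrogen side, the product carries N6-C4 at 1.49 Å at the product end of the path, and the saddle point has N6-C4 at 2.03 Å at the transition state. The forecast of 2.30 Å for N6-C4 turned out 0.27 Å too long. The guess that the oxygen-carbon bond would be the shorter forming bond at the transition state does not hold.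

The energies are the next question. Unless the sentence names something else, read every energy as enthalpy at M06-2X/def2-TZVP on geometries from B3LYP-D3(BJ)/def2-SVP in the gas phase and every barrier as measured from the complex of the two partners. The account begins with the two partners as they stand at the saddle point: the electronic distortion energy of partner B at B3LYP-D3(BJ)/def2-SVP in the gas phase, 10.5 kcal/mol, is smaller than that of partner A, 35.3 kcal/mol. Next comes an electronic interaction energy of -22.3 kcal/mol between the two distorted partners at the transition state at B3LYP-D3(BJ)/def2-SVP in the gas phase. For the frontier orbitals of the separate partners, the gap from the HOMO of partner B to the LUMO of partner A at B3LYP-D3(BJ)/def2-SVP, 6.0 eV, is smaller than the gap from the HOMO of partner A to the LUMO of partner B at B3LYP-D3(BJ)/def2-SVP, 9.6 eV. The step as a whole comes to a reaction energy of -9.1 kcal/mol in enthalpy between the minima at the two ends of the path at M06-2X/def2-TZVP//B3LYP-D3(BJ)/def2-SVP in the gas phase. Across the functionals, with the saddle point and the minima on both sides kept as optimised at B3LYP-D3(BJ)/def2-SVP, the barrier in enthalpy above the complex of the two partners in the gas phase comes to 27.1 kcal/mol at B3LYP-D3(BJ)/def2-SVP, 27.7 kcal/mol at PBE0-D3(BJ)/def2-SVP, 30.4 kcal/mol at ωB97X-D/6-311+G(d,p), 31.3 kcal/mol at ωB97X-D/def2-SVP and 33.3 kcal/mol at M06-2X/def2-TZVP. The blind forecast of 27.0 kcal/mol for the barrier in enthalpy above the complex of the two partners at M06-2X/def2-TZVP//B3LYP-D3(BJ)/def2-SVP in the gas phase turned out 6.3 kcal/mol too low.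

There remains the look of the transition state. The charges are IAO charges and the bond orders are of Wiberg's kind, in the IAO basis, at B3LYP-D3(BJ)/def2-SVP. Electron flow between the molecules comes first: partner B has given up 0.19 e of charge at the transition state, and partner A has taken up 0.19 e of charge at the transition state. Inside the partners, the saddle point has a bond order of 1.38 for O3-N8 at the transition state, a bond order of 1.42 for C1-C4 and a bond order of 2.09 for N6-N8. For the new bonds, the bond order of O3-C1 at the transition state, 0.33, is smaller than that of N6-C4, 0.41. Measured against the product, O3-C1 has covered 35% of the way to its product bond order at the transition state, and N6-C4 has covered 44% of the way to its product bond order. The two forming bonds have made 40% of their change in bond order on average. The blind forecast that the transition state would be central does not hold: the saddle point is early.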